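Which bonds have to be made and broken in `COc1cccc([C:3]2=[C:8](C(F)(F)F)[CH2:5][C:4](=[O:7])[CH2:1]2)c1>>COc1cccc([C:3]([C:8](C(F)(F)F)=[CH2:5])=[CH2:1])c1.[C-:4]#[O+:7]`? As drawn, from left to right, this step is a cheletropic loss of carbon monoxide from a cyclic ketone to a diene. Start with the breaking: C5-C4 and C1-C4 are the two bonds that break, and both belong to the carbonyl carbon C4. Does any new link join two atoms that stood apart? No, each bond in the products joins atoms already bonded in the reactant. What is the reactant? It is a ketone built on a five-membered ring, whose ring atoms run C3, C8, C5, C4, C1 and back to C3. C4 carries O7 as its carbonyl oxygen, and its two ring neighbours, C5 and C1, are methylene carbons. C3 and C8 are joined by the ring double bond. What sits on those two carbons? C3 carries a phenyl ring with a methoxy group in the meta position, and C8 carries a trifluoromethyl group. What do the products look like? One is carbon monoxide, made of C4 and O7: C4-O7 rises to a triple bond, with a formal negative charge on C4 and a formal positive charge on O7. The other is an open-chain diene with the carbon chain C5, C8, C3, C1. In it C5-C8 rises to a double bond, C3-C1 rises to a double bond, and C8-C3 drops to a single bond. One level serves throughout, B3LYP-D3(BJ)/def2-SVP, and the energies are electronic; every structure stays as optimised in the gas phase; a solvent model changes the energy alone; barriers are heights above the reactant at its lowest located minimum. In the gas phase this step's barrier is 55.9 kcal/mol; in a conductor-like polarizable continuum model of toluene it is 57.0 kcal/mol; the shift with the change of medium is +1.1 kcal/mol. Looking at all 453 counted steps of this class, the shifts centre on a median of +1.1 kcal/mol, with eight of ten inside +0.6 kcal/mol to +1.4 kcal/mol; this step belongs to those counted and lies within that span. With a further step of the class in view, add 1.1 kcal/mol to its barrier in the gas phase to estimate the one in the conductor-like model of toluene, plus or minus 0.5 kcal/mol (so far does the span reach from its median); such a margin leaves the continuum model's own error aside. For the step at hand, 55.9 kcal/mol plus 1.1 kcal/mol gives 57.0 kcal/mol, the very value computed in the conductor-like model of toluene, to the tenth; without the 1.1 kcal/mol of the rule the gap is 1.1 kcal/mol.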